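The forecaster saw the structures and the list of bonds that change; it saw no number from the calculation. What can be read from the drawing alone? The reaction is `Fc1cccc([C:1]#[N+:4][S-:2])c1.C[C:3]#[C:5]Br>>C[c:3]1[s:2][n:4][c:1](-c2cccc(F)c2)[c:5]1Br`. As drawn, from left to right, this step is a 1,3-dipolar cycloaddition of a nitrile sulfide to an alkyne. Partner A is `Fc1cccc([C:1]#[N+:4][S-:2])c1`, which bears C1, S2 and N4, and partner B is `C[C:3]#[C:5]Br`, which bears C3 and C5. The product is drawn with a five-membered ring. C1-C5 and S2-C3 are the two bonds that form. C1 bears the fluorinated aryl ring, C3 the methyl group and C5 the bromine.

What could be inferred from that much? The forecaster reasoned that the step should be strongly exothermic because two pi bonds would be traded for two sigma bonds. It concluded that the transition state would be early. The forecaster expected C1-C5 to be clearly shorter than S2-C3 at that point. It reasoned that the small carbon end of the dipole would bond to the carbon carrying bromine. It argued that sulfur would stay at a greater distance because of its bigger bonding radius and its weaker bond. The methyl group on C3 should raise the occupied orbital of the alkyne slightly, and the bromine on C5 should lower the unoccupied one. The forecaster inferred the height of the barrier from these features and from a dipole that it thought high in energy and easily consumed.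

Each of these claims needs its own number, and energy needs its terms fixed beforehand. Here, energies are given in electronic energy at ωB97M-V/def2-TZVP//B3LYP-D3(BJ)/def2-SVP in the gas phase, unless something else is named, and a barrier is counted from the separated molecules. Over the whole step, the calculation finds a reaction energy in electronic energy between the separate, relaxed molecules of the two sides at ωB97M-V/def2-TZVP//B3LYP-D3(BJ)/def2-SVP in the gas phase that comes to -89.8 kcal/mol. How high is the pass on the way there? The path crosses a barrier in electronic energy above the separated molecules at ωB97M-V/def2-TZVP//B3LYP-D3(BJ)/def2-SVP in the gas phase that comes to 12.4 kcal/mol. The blind forecast of 14.5 kcal/mol for the barrier in electronic energy above the separated molecules at ωB97M-V/def2-TZVP//B3LYP-D3(BJ)/def2-SVP in the gas phase came out 2.1 kcal/mol too high.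

What, then, is the geometry at the pass? The optimised structure has C1-C5 at 2.36 Å at the transition state. The forecast of 2.25 Å for C1-C5 came out 0.11 Å too short, which counts as a hit. The sulfur end shows S2-C3 at 2.72 Å. The forecast of 2.55 Å for S2-C3 came out 0.17 Å too short. The finished ring has C1-C5 at 1.44 Å at the product end of the path and S2-C3 at 1.73 Å.

Distances alone leave open how much bonding exists at the pass, and how much electron density has shifted. Both questions need a defined measure: the charges are IAO charges and the bond orders are of Wiberg's kind, in the IAO basis, at B3LYP-D3(BJ)/def2-SVP. How much charge has moved between the partners at that point? Partner A has given up 0.08 e of charge at the transition state, and partner B has taken up 0.08 e of charge at the transition state. The atom to check is S2, with -0.09 e on S2 at the reactant end of the path and 0.03 e on S2 at the transition state.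

How much bond is there? The saddle point carries a C1-C5 bond order of 0.21 and an S2-C3 bond order of 0.22. The triple bonds drawn in the partners come out as a C1-N4 bond order of 2.20 and a C5-C3 bond order of 2.52. What remains to be known is the position of this point on the path. Along the path the bonds change in one stage. C1-C5 stands at 17% of its change in bond order at the transition state, and S2-C3 stands at 19% of its change in bond order. The two forming bonds have made 18% of their change in bond order on average. As for the position of the saddle point, the blind forecast that the transition state would be early holds: the saddle point is early.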